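What can be trusted here before any energy is quoted? The drawing, so begin with that: `C/[CH:3]=[CH:6]\[CH2:5][B:9](C)C>>C[C@H:3]([CH:6]=[CH2:5])[B:9](C)C`. On the left, boron B9 carries two methyl groups and is bonded to the methylene carbon C5. C5 is bonded to C6, and C6 is double-bonded to C3, which carries a methyl group. On the right, B9 is bonded to C3, which keeps its methyl group, and C5 has become the terminal carbon of a vinyl group. So the B9-C3 bond forms and the B9-C5 bond breaks, while C5-C6 rises to a double bond and C6-C3 drops to a single bond.

The step drawn here, read from left to right, is a 1,3-borotropic shift of an allylboron compound.

The saddle point of this step and the minima on both sides were optimised at B3LYP-D3(BJ)/def2-SVP, and each other level named here is a single point on those geometries. Two things now have to be known. How high is the barrier at the level of the geometry? And how far does that number differ from level to level? Energies need stated terms, and here they are: what follows is electronic energy at B3LYP-D3(BJ)/def2-SVP in the gas phase wherever nothing else is named, with each barrier counted from the reactant at its lowest located minimum.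

Take the differences between levels ahead of the barriers themselves. Does the number change when the basis set stays and another functional comes in? Going from B3LYP-D3(BJ)/def2-SVP to ωB97X-D/def2-SVP//B3LYP-D3(BJ)/def2-SVP, in electronic energy in the gas phase, lowers the barrier, counted from the reactant at its lowest located minimum, by 2.7 kcal/mol. And that same functional on another basis set? Going from B3LYP-D3(BJ)/def2-SVP to ωB97X-D/6-311+G(d,p)//B3LYP-D3(BJ)/def2-SVP, in electronic energy in the gas phase, moves the barrier, counted from the reactant at its lowest located minimum, by 0.9 kcal/mol, which counts as about the same. And a different functional with a different basis set as well? Going from B3LYP-D3(BJ)/def2-SVP to PBE0-D3(BJ)/def2-TZVP//B3LYP-D3(BJ)/def2-SVP, in electronic energy in the gas phase, lowers the barrier, counted from the reactant at its lowest located minimum, by 4.2 kcal/mol.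

A shift alone leaves open where each barrier stands, so what are the barriers themselves? For the saddle point as optimised, the calculation gives a barrier of 17.2 kcal/mol in electronic energy above the reactant at its lowest located minimum at B3LYP-D3(BJ)/def2-SVP in the gas phase. In the same order as the shifts, the next entry is a barrier of 14.5 kcal/mol in electronic energy above the reactant at its lowest located minimum at ωB97X-D/def2-SVP//B3LYP-D3(BJ)/def2-SVP in the gas phase. Then comes a barrier of 16.3 kcal/mol in electronic energy above the reactant at its lowest located minimum at ωB97X-D/6-311+G(d,p)//B3LYP-D3(BJ)/def2-SVP in the gas phase. The series closes with a barrier of 13.0 kcal/mol in electronic energy above the reactant at its lowest located minimum at PBE0-D3(BJ)/def2-TZVP//B3LYP-D3(BJ)/def2-SVP in the gas phase.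

One question is still open: what separates the two sides themselves, apart from the saddle point between them? For the allylboron compound and its rearranged partner, the computed figure is a reaction energy in electronic energy between the separate, relaxed molecules of the two sides at B3LYP-D3(BJ)/def2-SVP in the gas phase that comes to 3.1 kcal/mol. Taken in the order used above, the next entry is a reaction energy in electronic energy between the separate, relaxed molecules of the two sides at ωB97X-D/def2-SVP//B3LYP-D3(BJ)/def2-SVP in the gas phase that comes to 3.0 kcal/mol. Then stands a reaction energy in electronic energy between the separate, relaxed molecules of the two sides at ωB97X-D/6-311+G(d,p)//B3LYP-D3(BJ)/def2-SVP in the gas phase that comes to 2.7 kcal/mol. The final entry is a reaction energy in electronic energy between the separate, relaxed molecules of the two sides at PBE0-D3(BJ)/def2-TZVP//B3LYP-D3(BJ)/def2-SVP in the gas phase that comes to 3.2 kcal/mol.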